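`C[C:4]1=[CH:7][CH2:9][CH:11]=[C:3](c2ccco2)[CH2:1]1`

The question: along which path, and over how high a barrier, does this ring lose H1 and H9 as dihydrogen in the step `C[C:4]1=[CH:7][CH2:9][CH:11]=[C:3](c2ccco2)[CH2:1]1>>C[c:4]1[cH:7][cH:9][cH:11][c:3](-c2ccco2)[cH:1]1.[H][H]`?

The methyl group sits on C4 and the furyl group on C3. Both of these ring carbons are bonded to C1, which carries H1. C9, which carries H9, lies opposite C1 in the six-membered ring, between C7 and C11, and neither of those two carbons carries a group. H9-C9 and C1-H1 must break, and H9-H1 must form. The step drawn here, read from left to right, is a loss of dihydrogen from a cyclohexa-1,4-diene to an arene.

From the structures one would expect a symmetry-allowed cyclic flow of six electrons, with a single transition state and no intermediate. The forecaster reasoned that the two groups would put only a small bias on either carbon-hydrogen bond. It reasoned that the cyclic electron flow would keep the two departures of hydrogen coupled. The forecaster pictured a transition state roughly midway, since the cost should lie in stretching two carbon-hydrogen bonds across the ring. The forecaster judged the barrier from the unsubstituted ring and expected the two groups to lower it slightly through extra conjugation.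

Now the calculation: what follows is electronic energy at B3LYP-D3(BJ)/def2-SVP in the gas phase wherever nothing else is named, with each barrier counted from the minimum at the reactant end of the path. By bond order is meant the Wiberg bond order in the IAO basis.

Does the path run in one stage? The blind forecast that the path would run in one stage holds: the path runs in one stage.

Take H9-H1, H9-C9 and C1-H1 on the climb: at 26% of the stretch of the path in which the bonds change the electronic energy at B3LYP-D3(BJ)/def2-SVP in the gas phase is 43.7 kcal/mol above the minimum at the reactant end of the path, with H9-H1 at 1.18 Å (bond order 0.25), H9-C9 at 1.41 Å (0.61), C1-H1 at 1.38 Å (0.63).

Where does the transition state lie? The transition state lies at 35% of the stretch of the path in which the bonds change. The blind forecast that the transition state would be central holds: the three forming and breaking bonds have made 48% of their change in bond order at the transition state, on average: by that measure (under 40% early, over 60% late) it is central; where it lies on the way, in per cent of the stretch, is another measure.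

How high is the transition state? The calculation arrives at a barrier of 50.4 kcal/mol in electronic energy above the minimum at the reactant end of the path at ωB97M-V/def2-TZVP//B3LYP-D3(BJ)/def2-SVP in the gas phase. Beside it stands a barrier of 46.6 kcal/mol in electronic energy above the minimum at the reactant end of the path at B3LYP-D3(BJ)/def2-SVP in the gas phase. The blind forecast of 42.0 kcal/mol for the barrier in electronic energy above the minimum at the reactant end of the path at B3LYP-D3(BJ)/def2-SVP in the gas phase came out 4.6 kcal/mol too low.

Do H9-C9 and C1-H1 change one after the other? The blind forecast that the two bonds would change together along the path holds: along the path H9-C9 and C1-H1 change together. H9-C9 is half changed at 34% of the stretch of the path in which the bonds change, while C1-H1 is half changed at 35% of that stretch.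

For H1 and H9 once more, at 95% of the stretch of the path in which the bonds change the electronic energy at B3LYP-D3(BJ)/def2-SVP in the gas phase is 22.4 kcal/mol above the minimum at the reactant end of the path, with H9-H1 at 0.77 Å (bond order 0.93), H9-C9 at 2.12 Å (0.04), C1-H1 at 2.08 Å (0.05).

The point at 95% of that stretch is not the path's end: its energy stands 24.1 kcal/mol above the minimum at the product end of the path. The step has a reaction energy in electronic energy between the minima at the two ends of the path at B3LYP-D3(BJ)/def2-SVP in the gas phase that comes to -1.7 kcal/mol.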